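Two bonds change in `CC(=O)C[S:1]C.C1C[CH:9]([Cl:5])C1>>CC(=O)C[S@+:1](C)[CH:9]1CCC1.[Cl-:5]`: S1-C9 forms and C9-Cl5 breaks. As drawn, from left to right, this step is a bimolecular alkylation of a sulfide by an alkyl halide to a sulfonium salt. S1 bears a methyl group on one side and, on the other, a methylene group attached to a ketone carbonyl. The molecule `[Cl:5][CH:9]1CCC1` holds a four-membered carbon ring. C9 is a member of that ring and carries Cl5. On the right of the arrow, S1 has three carbon neighbours and a formal positive charge, and Cl5 stands alone with a formal negative charge.

A sceptic has to ask what a barrier is a number of before accepting one. How high is the barrier of this step? From which starting point is it counted? What becomes of it when the energy comes from another level on the same structures? How much of it depends on the medium? And where does the step end?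

One convention has to be fixed before any energy is quoted: barriers are counted from the separated molecules; unless something else is named they are given in electronic energy, in a conductor-like polarizable continuum model of acetonitrile, at ωB97M-V/def2-TZVP//B3LYP-D3(BJ)/ma-def2-SVP (with p functions on hydrogen); the geometries were optimised in that medium too. In the calculation, the saddle point carries a 28.5 kcal/mol barrier in electronic energy above the separated molecules at ωB97M-V/def2-TZVP//B3LYP-D3(BJ)/ma-def2-SVP (with p functions on hydrogen) in a conductor-like polarizable continuum model of acetonitrile.

A second starting point exists: the complex of the two partners, the minimum at the reactant end of the path. From that minimum the same saddle point carries a 32.5 kcal/mol barrier in electronic energy above the complex of the two partners at ωB97M-V/def2-TZVP//B3LYP-D3(BJ)/ma-def2-SVP (with p functions on hydrogen) in a conductor-like polarizable continuum model of acetonitrile. Both numbers describe one saddle point.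

How far apart do the two zeros lie on the level that produced the structures? Counted from the complex of the two partners the barrier in electronic energy at B3LYP-D3(BJ)/ma-def2-SVP (with p functions on hydrogen) in a conductor-like polarizable continuum model of acetonitrile is 5.2 kcal/mol higher than counted from the separated molecules. One caution: in a basis of this size each partner borrows the other's basis functions once the two are close, which lowers the complex and the transition state by a few kcal/mol against the separated molecules (basis-set superposition).

Now the zero returns to the separated molecules, and the question turns to the level. What does a change of level do to the barrier? Keeping the structures of the saddle point and of the minima on both sides as B3LYP-D3(BJ)/ma-def2-SVP (with p functions on hydrogen) gave them, the barrier in electronic energy above the separated molecules in a conductor-like polarizable continuum model of acetonitrile is 18.8 kcal/mol at B3LYP-D3(BJ)/ma-def2-SVP (with p functions on hydrogen), 30.0 kcal/mol at M06-2X/def2-TZVP, 28.8 kcal/mol at ωB97X-D/def2-TZVP and 28.5 kcal/mol at ωB97M-V/def2-TZVP.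

What part of the barrier depends on the surrounding medium? Going from the gas phase to a conductor-like polarizable continuum model of dichloromethane at B3LYP-D3(BJ)/ma-def2-SVP (with p functions on hydrogen), both on the geometries optimised in a conductor-like polarizable continuum model of acetonitrile, in electronic energy, lowers the barrier, counted from the separated molecules, by 11.3 kcal/mol. The second medium gives a figure of its own: going from the gas phase to a conductor-like polarizable continuum model of acetonitrile at B3LYP-D3(BJ)/ma-def2-SVP (with p functions on hydrogen), both on the geometries optimised in a conductor-like polarizable continuum model of acetonitrile, in electronic energy, lowers the barrier, counted from the separated molecules, by 12.9 kcal/mol. The third remains to be checked: going from the gas phase to a conductor-like polarizable continuum model of water at B3LYP-D3(BJ)/ma-def2-SVP (with p functions on hydrogen), both on the geometries optimised in a conductor-like polarizable continuum model of acetonitrile, in electronic energy, lowers the barrier, counted from the separated molecules, by 13.2 kcal/mol.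

Where does the step lead once the saddle point is passed? The path ends with a reaction energy of -1.9 kcal/mol in electronic energy between the minima at the two ends of the path at B3LYP-D3(BJ)/ma-def2-SVP (with p functions on hydrogen) in a conductor-like polarizable continuum model of acetonitrile. The step also has a reaction energy of 1.8 kcal/mol in electronic energy between the minima at the two ends of the path at ωB97M-V/def2-TZVP//B3LYP-D3(BJ)/ma-def2-SVP (with p functions on hydrogen) in a conductor-like polarizable continuum model of acetonitrile.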